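What happens to the bonds in the step `CS[C:6]([O:1][CH2:8][C:5](c1ccncc1)=[CH2:2])=[S:4]>>CS[C:6](=[O:1])[S:4][CH2:2][C:5](c1ccncc1)=[CH2:8]`, and how large is its barrier? C6 is a thiocarbonyl carbon: it carries a methylthio group, a double bond to S4 and a single bond to O1. O1 is bonded to the methylene carbon C8, which is joined to C5. C5 carries a pyridine ring, attached through the ring carbon opposite the nitrogen, and a double bond to the terminal methylene carbon C2. As drawn, from left to right, this step is a concerted [3,3] rearrangement of an O-allylic thiono compound to the S-allylic thiolo compound. S4 and C2 are the atoms that meet: S4-C2 forms and O1-C8 breaks. C6-O1 rises to a double bond and S4-C6 drops to a single bond. C8-C5 rises to a double bond and C5-C2 drops to a single bond. At the saddle point the reacting atoms form a ring of six atoms, a chair. New in the product `[CH2:8]=[C:5]([CH2:2][S:4][C:6](=[O:1])SC)c1ccncc1` are the carbonyl group at C6, which now bears two sulfur atoms, the methylene C2 on S4, and the terminal methylene C8 on C5. Electronic energies in the gas phase, barriers from the reactant at its lowest located minimum; both levels on geometries from B3LYP-D3(BJ)/def2-SVP. This step's barrier reads 24.8 kcal/mol at B3LYP-D3(BJ)/def2-SVP and 23.3 kcal/mol at B3LYP-D3(BJ)/def2-TZVP, a move by -1.5 kcal/mol. Its class, 201 steps computed alike, has a median of -1.4 kcal/mol for that change, with eight of ten from -2.1 kcal/mol to -0.8 kcal/mol: this step lies inside that span. What carries over to a next step computed alike is the barrier at B3LYP-D3(BJ)/def2-SVP plus the class's median, with an allowance of 0.7 kcal/mol, as an estimate of the barrier at B3LYP-D3(BJ)/def2-TZVP: in the class itself that held for eight of ten or more of the steps. Left as it stands, this step's 24.8 kcal/mol at B3LYP-D3(BJ)/def2-SVP lies 1.5 kcal/mol from its barrier at B3LYP-D3(BJ)/def2-TZVP; with the median added the sum reads 23.4 kcal/mol and misses by 0.1 kcal/mol: within the allowance. This step is one of the 201 steps counted.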